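Here is the problem as it is set. The formamide `CC(C)N(C)C=O` falls apart as `CC(C)[N:9]([CH:1]=[O:6])[CH3:4]>>[O+:6]#[C-:1].CC(C)[N:9]=[CH2:4].[H][H]`, giving carbon monoxide, an imine and dihydrogen. How high is the barrier above the reactant, and what is the reaction energy? The data set of Grambow, Pattanaik and Green gives the saddle point and the energies at ωB97X-D3/def2-TZVP: electronic energies with zero-point energy in the gas phase, each side as the set optimised it, the molecules of a side together as one complex. Ours, at B3LYP-D3(BJ)/def2-SVP on the set's geometries, are the bond orders (Wiberg, IAO basis), the IAO charges and any energy named at that level. The set checked that the motion of the imaginary mode fits the bonds that change, and it reports no path followed down from the saddle point.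

Begin with the drawing. What has to change? H1 sits on the formyl carbon C1, and H4 sits on the methyl carbon C4; both carbons hang on N9. C1-H1 breaks, C4-H4 breaks and N9-C1 breaks, while H4-H1 forms. N9-C4 rises to a double bond, and C1-O6 rises to a triple bond. Which atoms make up the reacting ring? H1, C1, N9, C4 and H4, a ring of five atoms at the transition state.

What would you say without a computer? The forecaster reasoned that three sigma bonds and the amide stabilisation are given up and only partly repaid. It argued that pairing two hydrogens from two carbon centres demands strong distortion, so the barrier should be very high. It expected zero-point energy to take a little off that value. The forecaster pictured carbon monoxide departing well before the hydrogen is handed over, so N9-C1 should be strongly stretched. It thought that C1-H1 would be only moderately elongated, because the transfer should still be in progress.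

Now to the calculated saddle point. You find there 0.87 Å for H4-H1 and 1.60 Å for C1-H1 and 1.64 Å for C4-H4 and 1.81 Å for N9-C1 at the transition state. For reference, the amide bond is N9-C1 at 1.35 Å in the reactant, and the formyl bond is C1-H1 at 1.11 Å. On the amide bond, the blind forecast of 2.10 Å for N9-C1 at the transition state is 0.29 Å longer than the calculated value. The forecast of 1.30 Å for C1-H1 is 0.30 Å shorter than the calculated value. How far have the bonds come? On average the four forming and breaking bonds stand at 62% of their change in bond order, and the saddle point is late.

How high is the climb? The calculation finds a barrier above the reactant that comes to 86.3 kcal/mol. As to this height, the blind forecast of 92.0 kcal/mol for the barrier lies 5.7 kcal/mol over the calculated value. Across the whole step you have a reaction energy that comes to 42.7 kcal/mol. For the way back there is a reverse barrier of 43.6 kcal/mol above the products' complex.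

Answer: a barrier of 86.3 kcal/mol above the reactant at ωB97X-D3/def2-TZVP; a reaction energy of 42.7 kcal/mol at ωB97X-D3/def2-TZVP.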